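`C/[C:7](C1OCCO1)=[S+:6]\[O-:3].FC(F)(F)[C:9]#[CH:8]>>C[C@@:7]1(C2OCCO2)[S:6][O:3][CH:8]=[C:9]1C(F)(F)F`

`C/[C:7](c1ccc(Cl)cc1)=[S+:6]\[O-:3].FC(F)(F)[C:9]#[CH:8]>>C[C@@:7]1(c2ccc(Cl)cc2)[S:6][O:3][CH:8]=[C:9]1C(F)(F)F`

One class holds both reactions shown: taken from left to right as drawn, either one is a 1,3-dipolar cycloaddition of a sulfine (a thiocarbonyl oxide) to an alkyne.

One group is swapped and that's it: the 1,3-dioxolan-2-yl member has a 1,3-dioxolan-2-yl group where the 4-chlorophenyl member has a 4-chlorophenyl group. Left-hand side, in both: first the sulfine, where C7 carries a methyl group and the varied group and is doubly bonded to S6, and S6 in turn carries O3, with a positive charge drawn on S6 and a negative one on O3. Next to it stands the alkyne, with C9 triple-bonded to C8; C9 bears a trifluoromethyl group and C8 a hydrogen. Right-hand side, in both: one uncharged molecule with a five-membered ring running C7, S6, O3, C8, C9. Two bonds are new there, C7-C9 and O3-C8. No connection between two atoms is gone outright. C7-S6 drops to a single bond, and C9-C8, triple on the left, is drawn double on the right. The varied group sits directly on C7, an atom whose bonds change, on both sides of the reaction. In the 1,3-dioxolan-2-yl member, the atom attached to C7 is the ring carbon between the two oxygens. In the 4-chlorophenyl member, it is the ring carbon opposite the one bearing chlorine.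

In the solvent model no structure is relaxed again: reactants and products stand as optimised in the gas phase; either member's reaction energy is a difference between the separate, relaxed molecules of the two sides: right-hand side less left-hand side; neither the kind of energy nor the level changes: each number is an electronic reaction energy at B3LYP-D3(BJ)/def2-SVP; two reaction energies within 1.0 kcal/mol of each other are too close to call; otherwise the more negative one is named as the lower.

For the reaction energy in the gas phase the calculation returns -73.1 kcal/mol for the 1,3-dioxolan-2-yl member and -64.9 kcal/mol for the 4-chlorophenyl member: the 1,3-dioxolan-2-yl member is lower in reaction energy by 8.2 kcal/mol.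

Taken in a conductor-like polarizable continuum model of toluene, the reaction energy is -70.6 kcal/mol in the 1,3-dioxolan-2-yl member's case and -62.8 kcal/mol in the 4-chlorophenyl member's; the difference comes to 7.8 kcal/mol, and the lower value belongs to the 1,3-dioxolan-2-yl member.

The difference, the 4-chlorophenyl member's reaction energy less the 1,3-dioxolan-2-yl member's, is itself a reaction energy: that of a formal exchange, the 4-chlorophenyl member's reaction run forwards and the 1,3-dioxolan-2-yl member's run backwards.

The step from the gas phase to the conductor-like model of toluene changes the reaction energy of the 1,3-dioxolan-2-yl member by +2.5 kcal/mol and that of the 4-chlorophenyl member by +2.1 kcal/mol; the difference between the two changes by 0.4 kcal/mol, from +8.2 kcal/mol to +7.8 kcal/mol.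

In this class, where 566 pairs of 461 reactions are counted, this change of medium shifts a reaction energy by 2.5 kcal/mol and the difference within a pair by 0.3 kcal/mol, median sizes; in eight pairs out of ten the difference changes by at most 0.5 kcal/mol; for the 435 pairs that can be ranked in the gas phase, the ranking in the conductor-like model of toluene is the same in 422, reversed in none and too close to call in 13; this pair was itself counted.

In the case of one more pair from this class, take the difference in the conductor-like model of toluene to be its value in the gas phase: within 0.5 kcal/mol of that value eight times out of ten; the lower member stays the lower in 422 of 435 pairs that can be ranked; single reaction energies are shifted at least twice as much, 2.5 kcal/mol against 0.3 kcal/mol in the median; the 0.5 kcal/mol reflects how the differences scatter, not how accurate the continuum model is.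

This pair: a change of 0.4 kcal/mol in the difference, within the 0.5 kcal/mol that covers eight pairs in ten; in the gas phase as in the conductor-like model of toluene, the lower reaction energy belongs to the 1,3-dioxolan-2-yl member.

How often such an estimate holds was counted on some computed cases of the class; for further cases it may hold less often.

A basis as small as def2-SVP describes oxidised sulfur poorly. The gas-phase reaction energies are better taken from ωB97M-V/def2-TZVP, which on the same geometries gives -60.2 kcal/mol for the 1,3-dioxolan-2-yl member and -54.4 kcal/mol for the 4-chlorophenyl member.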